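In `O=[N+]([O-])/[CH:8]=[CH:5]/[CH:2]=[CH2:7].CCC(=O)/[CH:9]=[CH:3]/C>>CCC(=O)[C@H:9]1[C@H:8]([N+](=O)[O-])[CH:5]=[CH:2][CH2:7][C@@H:3]1C` two bonds have to be made, C7-C3 and C8-C9. In the chain of `[CH2:7]=[CH:2]/[CH:5]=[CH:8]/[N+](=O)[O-]`, C7 is the methylene end and C8 is the opposite end, the carbon that carries the nitro group. In `C/[CH:3]=[CH:9]/C(=O)CC`, C3 carries the methyl group and C9 carries the propanoyl group. C2-C5 rises to a double bond. C7-C2 drops to a single bond, C5-C8 drops to a single bond, and C3-C9 drops to a single bond. The new ring of the product holds C9, C8, C5, C2, C7 and C3. As drawn, from left to right, this step is a Diels-Alder reaction.

The saddle point of this step is exo, and its reacting atoms form a ring of six atoms. How high is its barrier? From which starting point is that barrier counted, on which level of theory does the figure rest, and what does a surrounding continuum do to it?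

One convention comes first: the level is ωB97M-V/def2-TZVP//B3LYP-D3(BJ)/def2-SVP in the gas phase, the energies are given in electronic energy and a barrier is counted from the separated molecules, unless something else is named. For the exo saddle point the calculation gives a 16.2 kcal/mol barrier in electronic energy above the separated molecules at ωB97M-V/def2-TZVP//B3LYP-D3(BJ)/def2-SVP in the gas phase.

From where else can the count start? The two partners can also sit together in a complex at the reactant end of the path, a minimum of its own. The same saddle point then has a 22.4 kcal/mol barrier in electronic energy above the complex of the two partners at ωB97M-V/def2-TZVP//B3LYP-D3(BJ)/def2-SVP in the gas phase. How far apart do the two zeros lie on the level of the geometries? Counted from the complex of the two partners the barrier in electronic energy at B3LYP-D3(BJ)/def2-SVP in the gas phase is 8.8 kcal/mol higher than counted from the separated molecules. Keep basis-set superposition in mind: with a double-zeta basis, partners that sit close use each other's basis functions, so the complex and the saddle point both come out a few kcal/mol too low relative to the separated molecules.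

What do other levels of theory make of the same structures? On the geometries optimised at B3LYP-D3(BJ)/def2-SVP, the saddle point's and those of the minima on both sides, the barrier in electronic energy above the separated molecules in the gas phase comes to 8.6 kcal/mol at B3LYP-D3(BJ)/def2-SVP, 15.4 kcal/mol at ωB97X-D/6-311+G(d,p), 12.9 kcal/mol at ωB97X-D/def2-SVP and 16.2 kcal/mol at ωB97M-V/def2-TZVP. Each of these entries can also be set against the figure from the level of the geometries. Going from B3LYP-D3(BJ)/def2-SVP to ωB97X-D/def2-SVP//B3LYP-D3(BJ)/def2-SVP, in electronic energy in the gas phase, raises the barrier, counted from the separated molecules, by 4.3 kcal/mol. Likewise, going from B3LYP-D3(BJ)/def2-SVP to ωB97X-D/6-311+G(d,p)//B3LYP-D3(BJ)/def2-SVP, in electronic energy in the gas phase, raises the barrier, counted from the separated molecules, by 6.8 kcal/mol.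

What does a surrounding medium do to the barrier? Two media were tried, each under two continuum models. At B3LYP-D3(BJ)/def2-SVP, in electronic energy, a conductor-like polarizable continuum model of acetonitrile in place of the gas phase raises the barrier, counted from the separated molecules, by 2.4 kcal/mol. Beside this entry stands the second model: at B3LYP-D3(BJ)/def2-SVP, in electronic energy, the SMD (solvation model based on density) continuum model of acetonitrile in place of the gas phase raises the barrier, counted from the separated molecules, by 2.4 kcal/mol. The other medium has two entries as well. At B3LYP-D3(BJ)/def2-SVP, in electronic energy, a conductor-like polarizable continuum model of toluene in place of the gas phase raises the barrier, counted from the separated molecules, by 1.3 kcal/mol. With the second model, at B3LYP-D3(BJ)/def2-SVP, in electronic energy, the SMD (solvation model based on density) continuum model of toluene in place of the gas phase raises the barrier, counted from the separated molecules, by 2.1 kcal/mol.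

Where does the step lead once C7-C3 and C8-C9 stand in the new ring? The step has a reaction energy of -30.3 kcal/mol in electronic energy between the minima at the two ends of the path at B3LYP-D3(BJ)/def2-SVP in the gas phase. The path shows a reaction energy of -35.3 kcal/mol in electronic energy between the minima at the two ends of the path at ωB97M-V/def2-TZVP//B3LYP-D3(BJ)/def2-SVP in the gas phase.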